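The groups on the reacting atoms can be read straight off the drawn step: `N#C[C:1]#[C:4][CH2:5][B:3]1OCCO1.COC[CH:6]=[O:8]>>COC[C@H:6]([C:1](C#N)=[C:4]=[CH2:5])[O:8][B:3]1OCCO1`. C1 carries the cyano group, and C4 is its partner in the triple bond. C5 is a methylene end lying between C4 and B3. B3 is part of a five-membered ring, bonded to two ring oxygens. C6 is the aldehyde carbon, with one hydrogen and a methoxymethyl group, and O8 is its carbonyl oxygen.

The step drawn here, read from left to right, is a propargylboration of an aldehyde, in which the far end of the triple bond takes the carbonyl carbon over a ring of six. Partner A is `N#C[C:1]#[C:4][CH2:5][B:3]1OCCO1`, which bears C1, B3, C4 and C5, and partner B is `COC[CH:6]=[O:8]`, which bears C6 and O8. Two bonds form, C1-C6 and B3-O8, and one breaks, C5-B3. C4-C5 rises to a double bond, C1-C4 drops from a triple to a double bond, and O8-C6 drops to a single bond. In the product, C1, C4 and C5 make up an allene, and the cyano group stays on C1.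

Does boron take up the oxygen before it lets go of C5? Does the new carbon-carbon bond keep pace? At the transition state the reacting atoms form a ring of six atoms, and the path runs in one stage. The bond that has to break starts with a C5-B3 distance of 1.59 Å at the reactant end of the path. The optimised saddle point has 2.23 Å for C1-C6 and 1.50 Å for B3-O8 and 1.82 Å for C5-B3 at the transition state. The new bonds end up with a C1-C6 distance of 1.53 Å at the product end of the path and a B3-O8 distance of 1.36 Å.

How far has each bond come at the saddle point? By bond order is meant the Wiberg bond order in the IAO basis, by charge the IAO charge, at B3LYP-D3(BJ)/def2-SVP. B3-O8 stands at 66% of its change in bond order at the transition state, while C1-C6 stands at 30% of its change in bond order. For the bond that breaks, C5-B3 stands at 39% of its change in bond order. As for the sequence, along the path C1-C6 lags behind B3-O8, and along the path B3-O8 changes before C5-B3. Along the path C5-B3 and C1-C6 change together. Where does this point lie between the two ends? On average the three forming and breaking bonds stand at 45% of their change in bond order at the transition state, and the saddle point is central.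

Now the energies: unless something else is named, an energy here is a free energy (low modes after Grimme, 1 M) at ωB97M-V/def2-TZVP on geometries from B3LYP-D3(BJ)/def2-SVP in the gas phase and a barrier is counted from the complex of the two partners. Which pairing of frontier orbitals lies closer? The gap from the HOMO of partner A to the LUMO of partner B at B3LYP-D3(BJ)/def2-SVP, 6.5 eV, is larger than the gap from the HOMO of partner B to the LUMO of partner A at B3LYP-D3(BJ)/def2-SVP, 5.9 eV. What does it cost to bend each partner into shape? The electronic distortion energy of partner B at B3LYP-D3(BJ)/def2-SVP in the gas phase, 10.9 kcal/mol, is smaller than that of partner A, 49.7 kcal/mol. Against that cost stands an electronic interaction energy of -58.2 kcal/mol between the two distorted partners at the transition state at B3LYP-D3(BJ)/def2-SVP in the gas phase.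

How high is the climb from the complex? The calculation gives a 17.8 kcal/mol barrier at ωB97M-V/def2-TZVP//B3LYP-D3(BJ)/def2-SVP in the gas phase, in free energy (low modes after Grimme, 1 M), above the complex of the two partners. And where does the step end? It closes with a reaction energy of -30.3 kcal/mol at ωB97M-V/def2-TZVP//B3LYP-D3(BJ)/def2-SVP in the gas phase, in free energy (low modes after Grimme, 1 M), between the minima at the two ends of the path.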